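The question is which bonds change in `C=CC[C@@H]1C[C@H:5]2[CH:1]=[C:9](C(=O)OC)[C@@H:3]1[O:7][C:4]2=O>>C=CC[C@@H]1C[CH:5]=[CH:1][C:9](C(=O)OC)=[CH:3]1.O=[C:4]=[O:7]`, and what each reacting atom bears on either side of the arrow.

The step drawn here, read from left to right, is a retro-Diels-Alder loss of carbon dioxide from the bicyclic adduct of a 2-pyrone and an alkene.

The bonds to break are C5-C4 and C3-O7, and no bond has to be made between atoms that are unbonded in the reactant. The reactant is a bicyclic lactone: a six-membered carbocycle spanned by a two-atom bridge. That bridge consists of the ring oxygen O7 and the carbonyl carbon C4, which bears an exocyclic oxygen as well. C3 and C5 are the bridgeheads. C3 carries one hydrogen and is bonded to O7, to C9 and to the ring carbon that bears the allyl group. C5 carries one hydrogen and is bonded to C4, to C1 and to the ring methylene. The alkene of the reactant is C1-C9: C1 bears one hydrogen, and C9 bears the methyl ester group.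

In the same step O7-C4 rises to a double bond, and C4 leaves with its two oxygens as carbon dioxide. In the ring, C1-C9 drops to a single bond, and C5-C1 and C9-C3 each rise to a double bond. The ring left behind is a cyclohexadiene in which C5 and C3 are alkene carbons with one hydrogen each, and the methyl ester group stands on the diene carbon C9.

One level throughout, B3LYP-D3(BJ)/def2-SVP, geometries and harmonic frequencies included; 298.15 K, an ideal gas at 1 atm; in this class one molecule passes through the saddle point; each barrier is taken from the reactant at its lowest located minimum. Zero-point energy, thermal enthalpy and entropy all change on the way up; the first two changes, and minus the temperature times the third, make the electronic barrier a free energy of activation. -3.0 kcal/mol: that is the correction of this step, whose barrier is 32.5 kcal/mol in electronic energy and 29.5 kcal/mol in free energy. -0.6 kcal/mol is the entropy term by itself: translation and nearly all rotation of the single molecule carry through to the saddle point unchanged. Among 244 steps of this class the correction runs from -3.5 kcal/mol to -2.6 kcal/mol in four cases of five, with -3.0 kcal/mol as its median; the step told here lies inside that range. To estimate a further step of this class, take 3.0 kcal/mol off its electronic barrier and expect to be within 0.5 kcal/mol, as for at least four in five counted steps. Here: 29.5 kcal/mol with the median correction, 29.5 kcal/mol by the calculation: 0.0 kcal/mol apart, inside the margin.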